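The groups at the reacting atoms can be read straight off the reaction as drawn: `C/[N:4]=[N+:3](\C)[N-:7]C(=O)C(F)(F)F.CO[C:1](C)=[CH2:6]>>CO[C@@:1]1(C)[N:4](C)[N:3](C)[N:7](C(=O)C(F)(F)F)[CH2:6]1`. As drawn, from left to right, this step is a 1,3-dipolar cycloaddition of an azimine to an alkene.

The azimine is an open chain of three nitrogens, N4, N3 and N7. N4, at one end, carries a methyl group and a double bond to N3. N3, in the middle, carries a second methyl group and the formal positive charge. N7, at the other end, carries the formal negative charge and a trifluoroacetyl group, with the carbonyl carbon bonded directly to N7. The three fluorines stand on the carbon next to that carbonyl.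

The alkene has two different ends. C1 carries a methoxy group, bonded through its oxygen, and a methyl group, so it has no hydrogen. C6 is a methylene end with two hydrogens.

Each end of the nitrogen chain meets one alkene carbon. N4-C1 is a new bond, joining the nitrogen with the methyl group to the carbon with the methoxy group. N7-C6 is a new bond, joining the nitrogen with the trifluoroacetyl group to the methylene end. N4-N3 drops to a single bond, and C1-C6 drops to a single bond.

The product has a new five-membered ring of C1, N4, N3, N7 and C6, and the formal charges on N3 and N7 are gone. C1 now bears the methoxy group, the methyl group, N4 and C6, and is drawn as one stereocentre. N7 now bears C6 beside its trifluoroacetyl group.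

Gas phase, electronic energies, barriers from the separated molecules; the geometries come from B3LYP-D3(BJ)/def2-SVP. -0.5 kcal/mol: by so much this step's barrier moves from M06-2X/def2-TZVP, 18.3 kcal/mol, to ωB97M-V/def2-TZVP, 17.8 kcal/mol. Over 154 steps of the class, computed alike, that change has a median of -0.6 kcal/mol; its middle eight tenths run from -1.4 kcal/mol to +0.2 kcal/mol: this step lies inside that span. What to allow for on a next step of this class computed alike: 0.8 kcal/mol around the barrier at M06-2X/def2-TZVP with the class's median added, as in eight of ten or more of these steps. This step's own sum, 17.7 kcal/mol, misses its barrier at ωB97M-V/def2-TZVP by 0.1 kcal/mol: within the allowance.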